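`C/[CH:6]=[S+:3]/[O-:2].FC(F)(F)[C:4]#[C:8]C(F)(F)F`

Start with the ring of five atoms in which the bonds change: C6, S3 and O2 on one molecule, C4 and C8 on the other. The reaction as drawn is `C/[CH:6]=[S+:3]/[O-:2].FC(F)(F)[C:4]#[C:8]C(F)(F)F>>C[C@@H:6]1[S:3][O:2][C:8](C(F)(F)F)=[C:4]1C(F)(F)F`. As drawn, from left to right, this step is a 1,3-dipolar cycloaddition of a sulfine (a thiocarbonyl oxide) to an alkyne.

The sulfine, `C/[CH:6]=[S+:3]/[O-:2]`, carries a methyl group and one hydrogen on C6. C6 is doubly bonded to S3, which bears the positive charge, and S3 is singly bonded to O2, which bears the negative charge. The alkyne, `FC(F)(F)[C:4]#[C:8]C(F)(F)F`, has C4 and C8 joined by a triple bond, and each of these carbons carries a trifluoromethyl group. The two ends of the alkyne read the same.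

The product as drawn, `C[C@@H:6]1[S:3][O:2][C:8](C(F)(F)F)=[C:4]1C(F)(F)F`, is a five-membered ring. C6 is now bonded to C4 and O2 is now bonded to C8: those are the two new bonds. C6-S3 drops to a single bond. C4-C8 is a triple bond on the left and a double bond on the right. S3 and O2 carry no formal charge in the product, and C6 has four different neighbours: the methyl group, a hydrogen, S3 and C4.

Anyone planning this reaction has a short list of questions. How high is the climb to the transition state? Where on the path does it lie? Do C6-C4 and O2-C8 change together or one after the other?

For the energies, unless something else is named, an energy here is an electronic energy at B3LYP-D3(BJ)/def2-SVP in the gas phase, and a barrier is counted from the complex of the two partners. For the bonds, the charges are IAO charges and the bond orders are of Wiberg's kind, in the IAO basis.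

The two distances to watch are the gap between C6 and C4 and the gap between O2 and C8. In the calculation, at 2% of the stretch of the path in which the bonds change the electronic energy at B3LYP-D3(BJ)/def2-SVP in the gas phase is 5.4 kcal/mol above the complex of the two partners, with C6-C4 at 2.81 Å (bond order 0.05), O2-C8 at 2.44 Å (0.08).

Now to the top of the climb. On the computed path, the transition state comes at 42% of the stretch of the path in which the bonds change. Judged by how far the bond changes have come, the transition state is early. The climb to this saddle point comes out as an 11.4 kcal/mol barrier in electronic energy above the complex of the two partners at B3LYP-D3(BJ)/def2-SVP in the gas phase. The second figure for the same climb is an 18.1 kcal/mol barrier in electronic energy above the complex of the two partners at ωB97M-V/def2-TZVP//B3LYP-D3(BJ)/def2-SVP in the gas phase.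

That leaves the question of the two new bonds. Along the path the bonds change in one stage. At the saddle point itself, the computed structure has this answer: at the transition state, O2-C8 and C6-C4 are about equally far along. Over the stretch as a whole, O2-C8 reaches half of its change at 55% of the stretch of the path in which the bonds change, and C6-C4 reaches half of its change at 57% of that stretch.

Now look at the same two gaps once more, on the far side of the saddle point. Beyond it, at 51% of the stretch of the path in which the bonds change the electronic energy at B3LYP-D3(BJ)/def2-SVP in the gas phase is 10.3 kcal/mol above the complex of the two partners, with C6-C4 at 2.28 Å (bond order 0.39), O2-C8 at 1.88 Å (0.49).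

The point at 51% of that stretch is not the path's end: its energy stands 73.6 kcal/mol above the minimum at the product end of the path. The step has a reaction energy of -63.3 kcal/mol in electronic energy between the minima at the two ends of the path at B3LYP-D3(BJ)/def2-SVP in the gas phase. The def2-SVP basis is too small for the bonds of oxidised sulfur. On the same geometries the more reliable ωB97M-V/def2-TZVP gives this step a reaction energy of -54.2 kcal/mol.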